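Question: for the rearrangement `C/[CH:1]=[C:3](/N)[CH:5](C)[C:6](=O)O>>C[CH:1]1[C:3](N)([C:6](=O)O)[CH:5]1C`, say from the structures which bonds change, then follow the path and state where the transition state lies, how high it lies and in what order the bonds change.

The reactant `C/[CH:1]=[C:3](/N)[CH:5](C)[C:6](=O)O` is an open chain. C1 carries a methyl group and a hydrogen and is drawn with a double bond to C3. C3 carries the amino group and is joined to C5. C5 carries a methyl group, a hydrogen and the carboxyl carbon C6. In the product `C[CH:1]1[CH:5](C)[C:3]1(N)[C:6](=O)O` the atoms C1, C3 and C5 make a three-membered ring, and C3 now carries both the amino group and the carboxyl group. Reading one drawing against the other, C5-C1 forms, C6-C3 forms and C5-C6 breaks, while C3-C1 drops to a single bond. The reacting atoms C1, C3, C5 and C6 make a ring of four atoms at the transition state.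

What would one expect from the drawings alone? The forecaster reasoned that a shift of a carboxyl group from carbon to carbon in a neutral closed-shell molecule should be costly. It reasoned that the migrating carbon would have to bridge two centres while a small ring closes, so the barrier was expected to be large. The forecaster thought that the lone pair of the amino group could help somewhat at C3. On the sequence, the forecaster pictured the migration going first, with the bond from C5 to the carboxyl carbon stretching before C5 would bond to C1. The transition state should then sit midway, with the carboxyl group bridging and the ring bond still long. The path was expected to show two stages, migration and then ring closure, through one saddle point.

Now the path itself, from the reactant end. Two conventions apply throughout: unless something else is named, an energy here is an electronic energy at B3LYP-D3(BJ)/def2-SVP in the gas phase, and a barrier is counted from the minimum at the reactant end of the path, and charges are IAO charges and bond orders are Wiberg bond orders in the IAO basis. The thing to look at near the start of the stretch is where the carboxyl carbon stands between C5 and C3, and how distant C1 is from C5: 2% into the stretch of the path in which the bonds change, the electronic energy at B3LYP-D3(BJ)/def2-SVP in the gas phase stands at 53.8 kcal/mol above the minimum at the reactant end of the path; C5-C1 is 2.42 Å long (bond order 0.06), C6-C3 is 1.98 Å long (0.22), C5-C6 is 1.44 Å long (1.03).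

How high is the top? The calculation finds a barrier of 77.0 kcal/mol in electronic energy above the minimum at the reactant end of the path at B3LYP-D3(BJ)/def2-SVP in the gas phase. A single-point energy on the same geometry yields a barrier of 76.8 kcal/mol in electronic energy above the minimum at the reactant end of the path at ωB97M-V/def2-TZVP//B3LYP-D3(BJ)/def2-SVP in the gas phase. Regarding the height, the blind forecast of 58.0 kcal/mol for the barrier in electronic energy above the minimum at the reactant end of the path at B3LYP-D3(BJ)/def2-SVP in the gas phase lies 19.0 kcal/mol under the calculated value.

Where along the stretch does this top lie? In the calculation, the transition state lies at 26% of the stretch of the path in which the bonds change. The blind forecast that the transition state would be central does not hold: judged by how far the bond changes have come, the transition state is early.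

Which bonds have moved at that place? There, at the transition state, C5-C1 is further along than C5-C6, and C6-C3 is further along than C5-C6 at the transition state. The same question can be put for the whole path through the place at which each bond has come halfway. For the ring bond, C5-C1 reaches half of its change at 34% of the stretch of the path in which the bonds change; for the old bond to the carboxyl carbon, C5-C6 reaches half of its change at 80% of that stretch. Turning to the sequence: the blind forecast that C5-C6 would change before C5-C1 along the path does not hold: along the path C5-C6 lags behind C5-C1. For the other new bond, along the path C5-C6 lags behind C6-C3.

Does the path pass through a minimum on the way? As to its shape, the blind forecast that the path would run in two stages holds: the path runs in two stages through a single transition state, with no minimum between them.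

What remains is the product end, where the points of interest are the two new bonds of C3 and C5 and the distance that has opened between C5 and the carboxyl carbon: 98% into the stretch of the path in which the bonds change, the electronic energy at B3LYP-D3(BJ)/def2-SVP in the gas phase stands at 39.1 kcal/mol above the minimum at the reactant end of the path; C5-C1 is 1.50 Å long (bond order 0.98), C6-C3 is 1.47 Å long (1.02), C5-C6 is 2.10 Å long (0.22).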